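`O=[S:7]1(=O)[CH2:9][CH:5]=[CH:10][C:6](F)=[CH:4][CH2:8]1`

You start at the sulfur: S7 carries two oxygens and stands in a seven-membered ring, bonded to the methylene carbons C8 and C9. What lies next to those two carbons? C9 has C5 as its neighbour, and C5 is double-bonded to C10; C8 has C4 as its neighbour, and C4 is double-bonded to C6, the ring carbon that bears the fluorine. A single bond joins C10 to C6. Here is the reaction as drawn, with those labels: `O=[S:7]1(=O)[CH2:9][CH:5]=[CH:10][C:6](F)=[CH:4][CH2:8]1>>O=[S:7]=O.F/[C:6](=[CH:10]/[CH:5]=[CH2:9])[CH:4]=[CH2:8]`. As drawn, from left to right, this step is a cheletropic loss of sulfur dioxide from a 2,7-dihydrothiepine 1,1-dioxide to a hexa-1,3,5-triene whose middle double bond is cis along the chain. Which bonds must break? C9-S7 breaks and C8-S7 breaks, and the sulfur leaves with its two oxygens as `O=S=O`. What happens in the carbon chain? C9-C5 rises to a double bond, C10-C6 rises to a double bond, and C4-C8 rises to a double bond. C5-C10 drops to a single bond, and C6-C4 drops to a single bond. What do you have in `[CH2:9]=[CH:5]/[CH:10]=[C:6](/F)[CH:4]=[CH2:8]`? An open chain, with C8 and C9 as its methylene ends, each now free of sulfur. Gas phase, electronic energies, barriers from the reactant at its lowest located minimum; the geometries come from B3LYP-D3(BJ)/def2-SVP. From B3LYP/def2-SVP to B3LYP-D3(BJ)/def2-SVP this step's barrier goes from 18.0 kcal/mol to 19.5 kcal/mol: by +1.5 kcal/mol. In its class 137 steps are computed alike, median move +1.6 kcal/mol; between +0.9 kcal/mol and +1.8 kcal/mol fall eight of ten moves: this step lies inside that span. The B3LYP-D3(BJ)/def2-SVP barrier of a next step computed alike is estimated from its B3LYP/def2-SVP barrier by adding the class's median, and 0.7 kcal/mol is the allowance: in eight of ten cases or more a counted step stayed within the allowance. With nothing added this step's barriers at B3LYP/def2-SVP and at B3LYP-D3(BJ)/def2-SVP lie 1.5 kcal/mol apart; the median puts the sum at 19.6 kcal/mol, a distance of 0.1 kcal/mol: within the allowance. This step is one of the 137 steps counted. B3LYP-D3(BJ)/def2-SVP puts this step's barrier too low: on the same geometries ωB97M-V/def2-TZVP gives 36.4 kcal/mol.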